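In `C[CH2:8][C:4](=[O:3])[C:1](N)(O)[OH:5]`, C1 carries an amino group and two hydroxyl groups, one of them the O5-H5 hydroxyl, and it is joined to the ketone carbon C4. C4 holds the carbonyl oxygen O3. On its other side sits C8, a methylene carbon bearing H8 and a methyl group. The step as drawn is `C[CH2:8][C:4](=[O:3])[C:1](N)(O)[OH:5]>>N[C:1](O)=[O:5].C/[CH:8]=[CH:4]/[OH:3]`.

Reading across the arrow, three bonds break: O5-H5, C1-C4 and C8-H8. Two bonds form: O3-H5 and C4-H8. C1-O5 rises to a double bond, C8-C4 rises to a double bond, and C4-O3 drops to a single bond. H5 moves from O5 to O3, and H8 moves from C8 to C4.

From these structures the forecaster reasoned that C1-C4 would break as H5 crossed from O5 to O3. The push of the amino and hydroxyl groups on C1 should help expel the C4 fragment. That would leave C4 carbene-like. Only then should H8 shift from C8 to C4, so C1-C4 should change clearly ahead of C4-H8. The forecaster concluded that a path through such a carbene-like region would run in two stages. It expected a costly climb, because making that carbon and breaking a bond between two oxygenated carbons should both take energy. The forecaster judged that the transition state would be central, since one set of bond changes should be complete there and the other not yet started.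

For what follows, barriers are counted from the minimum at the reactant end of the path; unless something else is named they are given in electronic energy, in the gas phase, at B3LYP-D3(BJ)/def2-SVP. Bond orders are Wiberg bond orders in the IAO basis and charges are IAO charges.

Watch H5 and H8, the two hydrogens that travel, and the bond C1-C4: 1% into the stretch of the path in which the bonds change, the electronic energy at B3LYP-D3(BJ)/def2-SVP in the gas phase stands at 14.2 kcal/mol above the minimum at the reactant end of the path; O3-H5 is 1.67 Å long (bond order 0.12), C4-H8 is 1.82 Å long (0.05), O5-H5 is 0.99 Å long (0.75), C1-C4 is 1.59 Å long (0.86), C8-H8 is 1.12 Å long (0.86).

Where along this stretch is the saddle point? The transition state comes at 54% of the stretch of the path in which the bonds change. The blind forecast that the transition state would be central holds: judged by how far the bond changes have come at the transition state, 47% on average (under 40% early, over 60% late), the transition state is central; the per cent of the stretch says where it lies on the way, which is another measure.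

Do the bonds change together or one after the other? Along the path C8-H8 changes before C1-C4, and along the path O3-H5 and O5-H5 change together. Bond by bond, C4-H8 reaches half of its change at 38% of the stretch of the path in which the bonds change, and C1-C4 reaches half of its change at 67% of that stretch. Turning to C1-C4 and C4-H8: the blind forecast that C1-C4 would change before C4-H8 along the path does not hold: along the path C1-C4 lags behind C4-H8. The forecast that the path would run in two stages does not hold: the path has a single stage.

How high is the saddle point? The climb comes to a barrier of 77.1 kcal/mol in electronic energy above the minimum at the reactant end of the path at ωB97M-V/def2-TZVP//B3LYP-D3(BJ)/def2-SVP in the gas phase. The path itself has a barrier of 72.2 kcal/mol in electronic energy above the minimum at the reactant end of the path at B3LYP-D3(BJ)/def2-SVP in the gas phase. The blind forecast of 60.0 kcal/mol for the barrier in electronic energy above the minimum at the reactant end of the path at B3LYP-D3(BJ)/def2-SVP in the gas phase was 12.2 kcal/mol too low.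

Look again at H5 and H8, and at C1-C4: 99% into the stretch of the path in which the bonds change, the electronic energy at B3LYP-D3(BJ)/def2-SVP in the gas phase stands at 35.2 kcal/mol above the minimum at the reactant end of the path; O3-H5 is 1.00 Å long (bond order 0.72), C4-H8 is 1.09 Å long (0.89), O5-H5 is 1.57 Å long (0.14), C1-C4 is 2.13 Å long (0.14), C8-H8 is 2.05 Å long (0.01).

At 99% of that stretch the path is not yet at its end: the energy there lies 48.5 kcal/mol above the minimum at the product end of the path. The calculation gives a -13.3 kcal/mol reaction energy in electronic energy between the minima at the two ends of the path at B3LYP-D3(BJ)/def2-SVP in the gas phase.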